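How high is the barrier when these two ketenes join into a ring, and how far does that number differ from one calculation to another?

Start with what the drawing itself shows: `CC[CH:8]=[C:2]=O.O=[C:4]=[CH:1]Cl>>CC[C@@H:8]1[C:2](=O)[C@@H:1](Cl)[C:4]1=O`. In the left-hand molecule an ethyl group and one hydrogen sit on C8, and C8 is doubly bonded to C2, which carries a doubly bonded oxygen. The second molecule is built the same way: C1 bears a chlorine and one hydrogen, it is doubly bonded to C4, and C4 carries a doubly bonded oxygen. Each partner is a ketene: two carbons and an oxygen in a row, joined by two double bonds.

Now read the right-hand side. Its skeleton is a closed ring of four carbon atoms, with two carbonyl groups facing each other across it. Walk around that ring: the ethyl-bearing carbon C8, then the carbonyl carbon C2, then the chlorine-bearing carbon C1, then the carbonyl carbon C4, and back to C8. Compare that walk with the left-hand side. C8 and C2 were neighbours already, and so were C1 and C4, so the new links must be the other two sides of the ring. Each of them joins a carbon of one partner to a carbon of the other: the ethyl-bearing carbon meets the carbonyl carbon of the chlorine partner, and the chlorine-bearing carbon meets the carbonyl carbon of the ethyl partner. Both oxygens stay on their carbons, and nothing leaves: every atom of the two partners is present in the product. C8 and C1 each keep their hydrogen and their substituent, and both are drawn as stereocentres in the product.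

What remains is the height of the barrier on the path from the two partners to that ring.

Each number in a solvent rests on single points at the gas-phase geometries, in electronic energy at B3LYP-D3(BJ)/def2-SVP, and is set against the gas phase; the barrier is counted from the complex of the two partners; up to 0.5 kcal/mol counts as about the same. For this step the calculation finds a barrier of 12.3 kcal/mol in the gas phase. In the conductor-like model acetonitrile lowers the barrier by 9.6 kcal/mol and toluene lowers it by 5.0 kcal/mol. In SMD acetonitrile lowers the barrier by 10.2 kcal/mol and toluene lowers it by 4.7 kcal/mol. For acetonitrile SMD leaves the barrier 0.6 kcal/mol below the conductor-like model's, the larger of the two gaps between the models. The charges are IAO charges. The labelled atoms are C8 and C2 of the ethyl partner and C1 and C4 of the chlorine partner: C8-C4 and C2-C1 form, C8-C2 drops to a single bond, and C1-C4 drops to a single bond. At the transition state the labelled atoms bear 0.17 e less charge, signs aside, than at the reactant end of the path. Take 100 steps computed alike whose labelled atoms bear over 0.10 e less charge, signs aside, at the transition state: acetonitrile in the conductor-like model lowers the barrier in 31 of them, leaves it about the same in 36 and raises it in 33; this step is among the 31 with the lower barrier; in SMD acetonitrile lowers this step's barrier.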